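The drawing `CC(=O)[N-:3]/[N+:6](C)=[N:1]/C.COC(=O)O[CH:8]=[CH2:9]>>COC(=O)O[C@@H:8]1[N:3](C(C)=O)[N:6](C)[N:1](C)[CH2:9]1` places an acetyl group on the negatively charged terminal nitrogen N3, a methyl group on the positively charged central nitrogen N6, and a further methyl group on the other terminal nitrogen N1. On the alkene, a methoxycarbonyloxy group stands on C8, joined through its oxygen, and C8 bears one hydrogen, while C9 is an unsubstituted methylene end. As drawn, from left to right, this step is a 1,3-dipolar cycloaddition of an azimine to an alkene. The azimine is an open chain of three nitrogen atoms, N3, N6 and N1, with a double bond drawn between N6 and N1. The alkene partner is methyl vinyl carbonate, with its double bond between C8 and C9. Two bonds form. N1-C9 joins the methyl-bearing terminal nitrogen to the methylene end, and N3-C8 joins the acetyl-bearing nitrogen to the oxygen-bearing carbon. N1-N6 drops to a single bond, and C9-C8 drops to a single bond. The product is a neutral five-membered ring of C8, N3, N6, N1 and C9, with both formal charges gone. In it, C8 is a stereocentre bearing the methoxycarbonyloxy group and one hydrogen, and C9 is a ring methylene.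

One level throughout, B3LYP-D3(BJ)/def2-SVP, gas phase, geometries and harmonic frequencies included; in this class two molecules meet at the saddle point; each barrier is taken from the separated molecules. The energy that vibrations keep at absolute zero, the zero-point energy, differs between starting point and saddle point: that difference is added to the electronic barrier. In electronic energy the barrier is 5.8 kcal/mol, with zero-point energy 7.6 kcal/mol: this step's correction comes to +1.8 kcal/mol. Among 198 steps of this class the correction runs from +1.2 kcal/mol to +2.0 kcal/mol in four cases of five, with +1.6 kcal/mol as its median; the step told here lies inside that range. To estimate a further step of this class, add 1.6 kcal/mol to its electronic barrier and expect to be within 0.4 kcal/mol, as for at least four in five counted steps. Tried on this step: 5.8 kcal/mol and 1.6 kcal/mol add up to 7.4 kcal/mol; the calculation gives 7.6 kcal/mol: 0.2 kcal/mol off, inside the margin. This step's numbers are for its exo transition state. This step's electronic barrier is better taken from ωB97M-V/def2-TZVP, which on the same geometries gives 13.3 kcal/mol.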